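`[cH:6]1[cH:10][cH:3][n:4][n:9][cH:1]1.CCOC(=O)/[CH:11]=[CH:5]/C>>CCOC(=O)[C@@H:11]1[C@@H:1]2[CH:6]=[CH:10][C@@H:3]([N:4]=[N:9]2)[C@H:5]1C`

`[cH:6]1[cH:10][cH:3][n:4][n:9][cH:1]1.C/[CH:5]=[CH:11]/C>>C[C@H:5]1[C@@H:3]2[CH:10]=[CH:6][C@@H:1]([N:9]=[N:4]2)[C@@H:11]1C`

The pair shown is made of two reactions of a single class: each time, from left to right as drawn, a Diels-Alder reaction of an azine with an alkene or allene.

Both reactions start from the same left-hand partner, pyridazine, `[cH:6]1[cH:10][cH:3][n:4][n:9][cH:1]1`, whose ring runs C1, C6, C10, C3, N4, N9. In both, the second partner is an open-chain alkene with the double bond C5-C11 and a methyl group on C5. The right-hand side of each reaction is one bicyclic molecule, in which C1 and C3 are bridged three ways: through C6 and C10, through N4 and N9, and through C11 and C5. Two bonds are new, C3-C5 and C1-C11, and no bond between labelled atoms is gone outright. C5-C11 drops to a single bond, as do C3-N4, N9-C1, C10-C3 and C6-C1 of the ring as drawn, while N4-N9 and C6-C10 each rise to a double bond. The two reactions differ in the group on C11. In the ethoxycarbonyl member, the alkene is `C/[CH:5]=[CH:11]/C(=O)OCC`, with an ethoxycarbonyl group on C11. In the methyl member, the alkene is `C/[CH:5]=[CH:11]/C`, with a methyl group on C11. On both sides of each reaction, this group sits directly on C11, an atom whose bonds change.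

What is compared throughout is the electronic reaction energy in the gas phase; for both members the reaction energy is taken between the separate, relaxed molecules of the two sides, right-hand side less left-hand side; a difference of 1.0 kcal/mol or less is too close to call; above that, the lower reaction energy is the more negative or less positive one; structures are not part of the comparison: reactants and products are those optimised at B3LYP-D3(BJ)/def2-SVP for both levels.

At B3LYP/def2-SVP the reaction energy of the ethoxycarbonyl member is 4.6 kcal/mol and that of the methyl member 1.9 kcal/mol: a difference of 2.7 kcal/mol, and the methyl member lies lower.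

Taken at B3LYP-D3(BJ)/def2-SVP, the reaction energy is -5.8 kcal/mol in the ethoxycarbonyl member's case and -7.6 kcal/mol in the methyl member's: a difference of 1.8 kcal/mol, and the methyl member lies lower.

The difference, the methyl member's reaction energy less the ethoxycarbonyl member's, is itself a reaction energy: that of a formal exchange, the methyl member's reaction run forwards and the ethoxycarbonyl member's run backwards.

As the level changes, the ethoxycarbonyl member's reaction energy shifts by -10.4 kcal/mol, the methyl member's by -9.5 kcal/mol; the difference was -2.7 kcal/mol and becomes -1.8 kcal/mol: a change of 0.9 kcal/mol.

For 319 counted pairs from 277 reactions of the class, this change of level shifts a reaction energy by 10.3 kcal/mol and the difference within a pair by 1.0 kcal/mol, median sizes; in eight pairs out of ten the difference changes by at most 2.0 kcal/mol; ranking is possible at B3LYP/def2-SVP for 261 pairs: at B3LYP-D3(BJ)/def2-SVP the ranking comes out the same in 209, opposite in 1, too close to call in 51; the pairs counted for the class include this pair.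

For one more pair from the class, the difference at B3LYP/def2-SVP is kept as the estimate at B3LYP-D3(BJ)/def2-SVP, with 2.0 kcal/mol either way covering eight cases out of ten; the lower member stays the lower in 209 of 261 pairs that can be ranked; one reaction energy alone shifts by 10.3 kcal/mol in the median, at least double the 1.0 kcal/mol of a difference; the counts compare one setting with the other and give no verdict on either level.

The rule, applied to this pair, misses by 0.9 kcal/mol, within the 2.0 kcal/mol allowed; the methyl member stays the lower member, at B3LYP/def2-SVP and at B3LYP-D3(BJ)/def2-SVP.

How often such an estimate holds was counted on some computed cases of the class; for further cases it may hold less often.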